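`Cl/[CH:2]=[CH:8]/[CH2:6][O:4][CH:5]=[CH2:3]>>Cl[C@@H:2]([CH2:3][CH:5]=[O:4])[CH:8]=[CH2:6]`

`C[Si](C)(C)/[CH:2]=[CH:8]/[CH2:6][O:4][CH:5]=[CH2:3]>>C[Si](C)(C)[C@@H:2]([CH2:3][CH:5]=[O:4])[CH:8]=[CH2:6]`

Each of the two reactions drawn here, read from left to right, is a Claisen-type [3,3]-sigmatropic rearrangement of an allyl vinyl or allyl aryl ether, sulfide or amine.

One change separates the two structures: the chloro member has a chlorine atom on C2, and the trimethylsilyl member has a trimethylsilyl group on that same carbon. So the varied group sits directly on an atom that gains a bond. Everything else is drawn alike, and the other atoms of the reacting chain carry only hydrogens. Each reactant is an ether. O4 links a vinyl unit, with C5 bonded to oxygen and C3 as its methylene end, to an allyl unit, with methylene C6 bonded to oxygen, then C8, which is doubly bonded to C2. For both members, C3-C2 forms and O4-C6 breaks. C5-O4 rises to a double bond, and so does C6-C8. C3-C5 drops to a single bond, and so does C8-C2. At the transition state the six atoms C2, C8, C6, O4, C5 and C3 form a ring, a chair for each member. The chloro member's product is an aldehyde with chlorine on C2, the carbon between methylene C3 and the new vinyl unit of C8 and C6. The trimethylsilyl member's product has the same aldehyde frame, with the trimethylsilyl group on C2.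

The geometries come from B3LYP-D3(BJ)/def2-SVP for both levels; the barriers are given in electronic energy, in the gas phase; the zero of both barriers is the reactant at its lowest located minimum; no lower barrier is named where the two lie within 1.0 kcal/mol.

The chloro member's barrier stands at 32.9 kcal/mol and the trimethylsilyl member's at 32.1 kcal/mol at B3LYP/def2-SVP: the two lie 0.8 kcal/mol apart, too close to call.

At B3LYP-D3(BJ)/def2-SVP the calculation gives 29.5 kcal/mol for the chloro member and 26.9 kcal/mol for the trimethylsilyl member; the trimethylsilyl member's is the lower by 2.6 kcal/mol.

With the change of level the chloro member's barrier moves by -3.4 kcal/mol and the trimethylsilyl member's by -5.2 kcal/mol; the gap, the trimethylsilyl member's barrier less the chloro member's, goes from -0.8 kcal/mol to -2.6 kcal/mol: a move of 1.8 kcal/mol.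

Across 1,500 counted pairs of 1,538 reactions in this class, the sizes of the moves have these medians: 3.3 kcal/mol for a barrier, 0.5 kcal/mol for a gap; for eight of ten gaps the move is 1.0 kcal/mol or less; where the gap is called at B3LYP/def2-SVP, in 877 pairs, the order holds at B3LYP-D3(BJ)/def2-SVP in 732, turns in none and is too close to call in 145; the count takes in this pair too.

With a further pair of the class in view, the estimate of the gap at B3LYP-D3(BJ)/def2-SVP is the gap at B3LYP/def2-SVP, to within 1.0 kcal/mol in eight cases of ten; a barrier by itself moves by 3.3 kcal/mol in the median, at least twice as far as a gap (0.5 kcal/mol); these numbers leave aside how near either level comes to the truth.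

Worked on this pair: a move of 1.8 kcal/mol, beyond the allowance of 1.0 kcal/mol; at B3LYP/def2-SVP the two are too close to call; at B3LYP-D3(BJ)/def2-SVP the trimethylsilyl member has the lower barrier.

How often such an estimate holds was counted on some computed cases of the class; for further cases it may hold less often.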